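`CCC[C@:8]1(C)[CH2:2][O:3][C:9]1=O>>CCC[C:8](C)=[C:9]=O.[CH2:2]=[O:3]`

`C[C@:8]1(c2ccncc2)[CH2:2][O:3][C:9]1=O>>C[C:8](c1ccncc1)=[C:9]=O.[CH2:2]=[O:3]`

Read from left to right, both reactions drawn here are of one class: each is a [2+2] cycloreversion of a beta-lactone to a ketene and a carbonyl compound.

Common to the propyl member and the 4-pyridyl member is a four-membered lactone ring of three carbon atoms and one oxygen atom. Around this ring, C8 is bonded to C2, C2 to O3, O3 to C9, and C9 to C8. C9 is the carbonyl carbon of the lactone, C2 is a methylene carbon, and C8 is a quaternary carbon that bears a methyl group in both reactants. Two bonds break in each reaction, C8-C2 and O3-C9, and they lie on opposite sides of the ring. No bond forms between atoms that are unbonded in the reactant. C8-C9 rises to a double bond, and C2-O3 rises to a double bond. The one change between the two reactions is the other group on C8: the propyl member carries a straight chain of three carbon atoms there, the 4-pyridyl member a pyridine ring. This pyridine ring is six-membered, holds one nitrogen atom and is attached through the carbon opposite that nitrogen. In each member the changed group stands directly on a reacting atom, C8, which is an end of the breaking bond C8-C2. The products are formaldehyde, from C2 and O3, and a ketene, from C8, C9 and the carbonyl oxygen, in which C8 retains the methyl group and the changed group.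

Both kinds of energy are asked on one set of geometries, optimised at B3LYP-D3(BJ)/def2-SVP, with the harmonic frequencies from there; no lower barrier is named where the two lie within 1.0 kcal/mol; either member's barrier starts from the reactant at its lowest located minimum; the level and the medium stay the same throughout: B3LYP-D3(BJ)/def2-SVP, in the gas phase; to get the zero-point-corrected energy, the harmonic vibrations' zero-point energy is added to the electronic energy. The propyl member comes to a barrier of 59.5 kcal/mol in electronic energy, the 4-pyridyl member to one of 57.0 kcal/mol; the gap is 2.5 kcal/mol, and the lower barrier is the 4-pyridyl member's. The propyl member's barrier stands at 56.0 kcal/mol and the 4-pyridyl member's at 53.2 kcal/mol in the zero-point-corrected energy; between the two lies a gap of 2.8 kcal/mol, the 4-pyridyl member being the lower. Between electronic energy and the zero-point-corrected energy the two barriers move by -3.5 kcal/mol (the propyl member) and -3.8 kcal/mol (the 4-pyridyl member); with its sign, as the 4-pyridyl member's barrier less the propyl member's, the gap reads -2.5 kcal/mol and then -2.8 kcal/mol: a move of 0.3 kcal/mol. For the 170 pairs counted in this class, which 138 reactions make up, a gap moves by 0.2 kcal/mol in the median where a barrier moves by 3.0 kcal/mol (sizes alone), and by 0.5 kcal/mol or less in eight pairs of ten; where the gap is called in electronic energy, in 129 pairs, the order holds in the zero-point-corrected energy in 124, turns in none and is too close to call in 5; this pair is one of those counted. Turning to a further pair of the class, the gap in electronic energy stands for the gap in the zero-point-corrected energy, give or take 0.5 kcal/mol in eight cases of ten; the barriers themselves move at least twice as far: 3.0 kcal/mol in the median against 0.2 kcal/mol; the 0.5 kcal/mol comes from the spread of the gaps' moves and holds nothing of the error of the harmonic treatment. With 0.3 kcal/mol, the move of this pair's gap lies within the 0.5 kcal/mol that eight of ten keep; the 4-pyridyl member has the lower barrier in electronic energy and in the zero-point-corrected energy alike: the order holds.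

How often such an estimate holds was counted on some computed cases of the class; for further cases it may hold less often.

Outside that comparison, on the same geometries, the more reliable ωB97M-V/def2-TZVP gives electronic barriers of 63.5 kcal/mol for the propyl member and 64.2 kcal/mol for the 4-pyridyl member. By those values the two barriers are too close to rank. With zero-point energy, by the same corrections as above, they become 60.0 kcal/mol for the propyl member and 60.4 kcal/mol for the 4-pyridyl member, so there the two barriers are too close to rank.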